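All four paths start from the same two molecules, the dipole `CCC(=O)[N-:1][N+:9](C)=[CH2:2]` and the alkene `COC(=O)[CH:5]=[CH2:8]`. Every product holds a five-membered ring with two nitrogens side by side. In the dipole, N1 carries the propanoyl group and the negative charge. N9 sits in the middle, carries a methyl group and the positive charge, and is double-bonded to the methylene carbon C2. On the alkene, C5 carries the methoxycarbonyl group and C8 is the methylene end.

The dipole has two ends, N1 and C2, and the alkene has two carbons, and that is the fork. One way round is drawn as `CCC(=O)[N-:1][N+:9](C)=[CH2:2].COC(=O)[CH:5]=[CH2:8]>>CCC(=O)[N:1]1[N:9](C)[CH2:2][CH2:8][C@@H:5]1C(=O)OC`: C2-C8 forms and N1-C5 forms, and the substituted carbon ends up at nitrogen. The other way round is `CCC(=O)[N-:1][N+:9](C)=[CH2:2].COC(=O)[CH:5]=[CH2:8]>>CCC(=O)[N:1]1[N:9](C)[CH2:2][C@@H:5](C(=O)OC)[CH2:8]1`: C2-C5 forms and N1-C8 forms, and the substituted carbon ends up at carbon. Two bonds form on every path, C2-N9 drops to a single bond, and the alkene bond between C5 and C8 drops to a single bond too.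

Each way round then comes in two shapes, exo and endo. With methoxycarbonyl as the reference group, endo means that it points to the side of the dipole's middle atom, and exo means that it points away from it. That gives four names for four paths, all from one pair of molecules. How far has each new bond come at each transition state? How high is each barrier? Between exo and endo, which has the lower barrier?

For how far a bond has come, bond orders are Wiberg bond orders in the IAO basis, at B3LYP-D3(BJ)/def2-SVP. Take the exo form with the substituted carbon at nitrogen. The optimised structure has lengths of 2.11 Å for C2-C8 and 2.41 Å for N1-C5 at the transition state of the exo substituted carbon at nitrogen path. C2-C8 has made 40% of its change in bond order, and N1-C5 has made 21% of its change in bond order.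

Now turn the alkene round and take the endo form with the substituted carbon at carbon. Here the structure has lengths of 2.38 Å for C2-C5 and 2.10 Å for N1-C8 at the transition state of the endo substituted carbon at carbon path. C2-C5 has made 24% of its change in bond order, and N1-C8 has made 35% of its change in bond order.

The exo form of that same orientation comes next, with lengths of 2.42 Å for C2-C5 and 2.12 Å for N1-C8 at the transition state of the exo substituted carbon at carbon path. C2-C5 has made 24% of its change in bond order, and N1-C8 has made 33% of its change in bond order.

That leaves the endo form with the substituted carbon at nitrogen, with lengths of 2.11 Å for C2-C8 and 2.41 Å for N1-C5 at the transition state of the endo substituted carbon at nitrogen path. C2-C8 has made 41% of its change in bond order, and N1-C5 has made 22% of its change in bond order.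

Now for the barriers: here the level is ωB97M-V/def2-TZVP//B3LYP-D3(BJ)/def2-SVP in the gas phase, energies are told in electronic energy and a barrier is measured from the separated molecules, save where something else is named. Path by path, the calculation shows a barrier on the exo substituted carbon at nitrogen path of 6.8 kcal/mol in electronic energy above the separated molecules at ωB97M-V/def2-TZVP//B3LYP-D3(BJ)/def2-SVP in the gas phase. Next stands a barrier on the endo substituted carbon at carbon path of 4.8 kcal/mol in electronic energy above the separated molecules at ωB97M-V/def2-TZVP//B3LYP-D3(BJ)/def2-SVP in the gas phase. Then comes a barrier on the exo substituted carbon at carbon path of 6.3 kcal/mol in electronic energy above the separated molecules at ωB97M-V/def2-TZVP//B3LYP-D3(BJ)/def2-SVP in the gas phase. The fourth is a barrier on the endo substituted carbon at nitrogen path of 7.7 kcal/mol in electronic energy above the separated molecules at ωB97M-V/def2-TZVP//B3LYP-D3(BJ)/def2-SVP in the gas phase.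

Set the exo and endo forms with the substituted carbon at carbon side by side. The endo substituted carbon at carbon path is favoured over the exo substituted carbon at carbon path, of the paths computed: going from the exo substituted carbon at carbon path to the endo substituted carbon at carbon path lowers the barrier in electronic energy above the separated molecules at ωB97M-V/def2-TZVP//B3LYP-D3(BJ)/def2-SVP in the gas phase by 1.5 kcal/mol, from 6.3 kcal/mol to 4.8 kcal/mol. Across the whole set, the lowest barrier in electronic energy above the separated molecules at ωB97M-V/def2-TZVP//B3LYP-D3(BJ)/def2-SVP in the gas phase in the series is 4.8 kcal/mol, on the endo substituted carbon at carbon path. The four barriers span a range of 2.9 kcal/mol between the lowest and the highest value of the barrier in electronic energy above the separated molecules at ωB97M-V/def2-TZVP//B3LYP-D3(BJ)/def2-SVP in the gas phase in the series.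

What about the two exo forms, one from each orientation? The barrier in electronic energy above the separated molecules at ωB97M-V/def2-TZVP//B3LYP-D3(BJ)/def2-SVP in the gas phase on the exo substituted carbon at nitrogen path, 6.8 kcal/mol, and that on the exo substituted carbon at carbon path, 6.3 kcal/mol, are about the same. And the two endo forms? The barrier in electronic energy above the separated molecules at ωB97M-V/def2-TZVP//B3LYP-D3(BJ)/def2-SVP in the gas phase on the endo substituted carbon at carbon path, 4.8 kcal/mol, is lower than that on the endo substituted carbon at nitrogen path, 7.7 kcal/mol.

What do the structures say about the two paths with the substituted carbon at nitrogen? At the transition state of the exo substituted carbon at nitrogen path, N1-C5 is less advanced than C2-C8, and at the transition state of the endo substituted carbon at nitrogen path, N1-C5 is less advanced than C2-C8. Where do the transition states lie along the way from molecules to ring? The transition state is early in all four paths.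

The products are the next thing to look at, and a chemist wants to know what each ring is worth. In rising order of the reaction energy in electronic energy between the separate, relaxed molecules of the two sides at ωB97M-V/def2-TZVP//B3LYP-D3(BJ)/def2-SVP in the gas phase: the endo substituted carbon at nitrogen path, -49.7 kcal/mol, and the exo substituted carbon at nitrogen path, -49.7 kcal/mol, and the endo substituted carbon at carbon path, -48.9 kcal/mol, and the exo substituted carbon at carbon path, -48.9 kcal/mol, about the same.

A second reading of the exo and endo forms with the substituted carbon at carbon remains: the calculation has a barrier on the exo substituted carbon at carbon path of 1.5 kcal/mol in electronic energy above the separated molecules at B3LYP-D3(BJ)/def2-SVP in the gas phase. Beside it stands a barrier on the endo substituted carbon at carbon path of -0.8 kcal/mol in electronic energy above the separated molecules at B3LYP-D3(BJ)/def2-SVP in the gas phase.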